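Notes on `C[C:3](C)=[CH:2]N.C[C:5](C)=[NH:6]>>C[C:5]1(C)[NH:6][CH:2](N)[C:3]1(C)C`: the bonds to make are C5-C3 and N6-C2, while C3-C2 drops to a single bond and C5-N6 drops to a single bond. This step is classed by the bonds that change in it: a carbon-carbon bond forms, a carbon-nitrogen bond forms, a carbon-carbon double bond becomes a single bond and a carbon-nitrogen double bond becomes a single bond; the other members are steps that start from two molecules, taken from a public data set and computed anew, that share this pattern. The class takes in which changing bonds share an atom and leaves out all else in a structure; in size the members go up to 10 non-hydrogen atoms. One molecule is an enamine with a free amino group: C2 bears that amino group and one hydrogen, and C3 bears two methyl groups and no hydrogen. The other molecule is the imine of acetone: C5 bears two methyl groups, and N6 bears one hydrogen and nothing else beyond its double bond to C5. At the saddle point the reacting atoms make up a ring of four atoms. The product is an azetidine, a four-membered ring with one nitrogen. C2 is now a saturated ring carbon that bears two nitrogens, the amino group and ring nitrogen N6, along with its hydrogen. C3 and C5 are neighbouring ring carbons, each with two methyl groups and no hydrogen, and N6 is a ring amine nitrogen that bears its hydrogen. Both barriers are electronic energies in the gas phase, counted from the separated molecules, on geometries from B3LYP-D3(BJ)/def2-SVP. Between M06-2X/def2-TZVP and ωB97M-V/def2-TZVP this step's barrier moves by -0.8 kcal/mol: from 54.9 kcal/mol to 54.1 kcal/mol. Over 85 steps of the class, computed alike, that change has a median of -1.0 kcal/mol; its middle eight tenths run from -2.0 kcal/mol to -0.4 kcal/mol: this step lies inside that span. For a next step computed alike expect the barrier at ωB97M-V/def2-TZVP within 1.0 kcal/mol of its barrier at M06-2X/def2-TZVP plus the class's median: it held in eight of ten or more of these steps. Taken as it is, this step's barrier at M06-2X/def2-TZVP misses the one at ωB97M-V/def2-TZVP by 0.8 kcal/mol; the class's median added gives a sum of 53.9 kcal/mol, 0.2 kcal/mol away: within the allowance. The 85 steps counted include this step.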